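Exam question: what does the step `C[C:9]#[N+:3][C-:5](F)[CH:7]=[CH2:8]>>C[C:9]1=[N:3][C:5](F)=[CH:7][CH2:8]1` do to its bonds, and at what cost? Where on the path does its saddle point lie, and how high is it?

The step drawn here, read from left to right, is a 1,5-electrocyclisation of a C-vinyl nitrile ylide.

The drawing comes first. A chain runs from C9, which bears the methyl group, through N3 and C5, which bears the fluorine, to C7 and the methylene end C8. The formal charges stand on N3, plus, and C5, minus, and the product carries none. The product has a five-membered ring. C9 and C8 are the atoms that must meet. One bond forms, C9-C8, and no bond breaks. C9-N3 drops from a triple to a double bond, C7-C8 drops to a single bond, and C5-C7 rises to a double bond. C5-N3 is drawn single on both sides.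

How long is the new bond at the saddle point? The optimised structure shows a C9-C8 distance of 2.48 Å at the transition state, and the ring closes with a C9-C8 distance of 1.52 Å at the product end of the path.

How far has that bond come? By bond order is meant the Wiberg bond order in the IAO basis, by charge the IAO charge, at B3LYP-D3(BJ)/def2-SVP. On this scale the calculation finds a bond order of 0.31 for C9-C8 at the transition state, and C9-C8 has covered 24% of the way to its product bond order.

What of C5-C7, C7-C8 and C5-N3? The same structure has a bond order of 1.29 for C5-C7, a bond order of 1.59 for C7-C8 and a bond order of 1.41 for C5-N3.

Where does this place the saddle point? The saddle point is early, and the path runs in one stage.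

Does charge shift between the two atoms that meet? The calculation places -0.02 e on C9 at the reactant end of the path and 0.04 e on C9 at the transition state. For the methylene end it places -0.29 e on C8 at the reactant end of the path and -0.30 e on C8 at the transition state.

How high is the climb? Unless something else is named, an energy here is an electronic energy at B3LYP-D3(BJ)/def2-TZVP on geometries from B3LYP-D3(BJ)/def2-SVP in the gas phase, and a barrier is counted from the reactant at its lowest located minimum. The calculation gives a barrier of 11.0 kcal/mol in electronic energy above the reactant at its lowest located minimum at B3LYP-D3(BJ)/def2-TZVP//B3LYP-D3(BJ)/def2-SVP in the gas phase.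

Where does the step end? The closed ring comes with a reaction energy in electronic energy between the separate, relaxed molecules of the two sides at B3LYP-D3(BJ)/def2-TZVP//B3LYP-D3(BJ)/def2-SVP in the gas phase that comes to -43.7 kcal/mol. B3LYP-D3(BJ)/def2-TZVP puts this step's reaction energy too high: on the same geometries ωB97M-V/def2-TZVP gives -53.9 kcal/mol.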